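I start with what is drawn. One partner is `O[CH:9]([OH:6])[CH3:3]`. Its carbon C9 carries a hydrogen, a methyl group at C3 and two hydroxyl groups. One of these hydroxyl groups is O6 with its hydrogen H6. The other partner is `O=[C:4]=[NH:5]`. Its carbon C4 sits between an oxygen and the nitrogen N5, which bears one hydrogen.

Now the products. They are `[O:6]=[CH:9]O` and `[CH3:3][C:4]([NH2:5])=O`. I read the changes off the drawings. C3-C4 forms. H6-N5 forms. C9-C3 breaks. O6-H6 breaks. C9-O6 rises to a double bond. N5-C4 drops to a single bond. The methyl group moves from one carbon to another, and a hydrogen moves from oxygen to nitrogen. The reacting atoms C9, C3, C4, N5, H6 and O6 close a ring of six atoms at the transition state.

What would one expect from the structures alone? The forecaster reasoned that a saturated migrating carbon has no lone pair and no pi system to bridge the two carbons. It reasoned that the old bond at the methyl carbon should therefore be mostly gone before the new one could build up. The push from the hydroxyl oxygen and the pull of the isocyanate carbon were expected to help, but the forecaster thought that they could not make up for this weakness. A very costly climb was expected. The forecaster judged the hydroxyl hydrogen acidic and the nitrogen a fair acceptor, so the hydrogen should move to nitrogen ahead of the carbon-carbon bond formation. The heavy atoms would then reorganise afterwards. The forecaster pictured a late transition state, and it pictured two distinguishable stages passing over one saddle.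

Now I walk the path. I fix my conventions: the level is B3LYP-D3(BJ)/def2-SVP in the gas phase and the energies are given in electronic energy, unless something else is named; a barrier is counted from the complex of the two partners. One more convention: by bond order is meant the Wiberg bond order in the IAO basis, by charge the IAO charge.

I look at the reactant end. Where do the methyl carbon and the hydrogen stand? 1% into the stretch of the path in which the bonds change, the electronic energy at B3LYP-D3(BJ)/def2-SVP in the gas phase stands at 12.8 kcal/mol above the complex of the two partners; C3-C4 is 2.80 Å long (bond order 0.00), H6-N5 is 1.84 Å long (0.08), C9-C3 is 1.55 Å long (0.98), O6-H6 is 0.97 Å long (0.79).

Next I want the top. The transition state comes at 65% of the stretch of the path in which the bonds change. How high is it? The path's summit stands as a barrier of 67.2 kcal/mol in electronic energy above the complex of the two partners at B3LYP-D3(BJ)/def2-SVP in the gas phase. A single point on the same geometry yields a barrier of 72.1 kcal/mol in electronic energy above the complex of the two partners at ωB97M-V/def2-TZVP//B3LYP-D3(BJ)/def2-SVP in the gas phase. On the height: the blind forecast of 58.0 kcal/mol for the barrier in electronic energy above the complex of the two partners at B3LYP-D3(BJ)/def2-SVP in the gas phase was 9.2 kcal/mol too low.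

I check the hydrogen at the saddle, caught between its two neighbours: at the transition state, O6-H6 and H6-N5 are about equally far along. As to where the saddle sits among the bond changes, the blind forecast that the transition state would be late does not hold: judged by how far the bond changes have come, the transition state is central.

I move past the summit. What to look at next is the methyl carbon between C9 and C4, and the hydrogen beside N5. 75% into the stretch of the path in which the bonds change, the electronic energy at B3LYP-D3(BJ)/def2-SVP in the gas phase stands at 57.0 kcal/mol above the complex of the two partners; C3-C4 is 2.00 Å long (bond order 0.58), H6-N5 is 1.07 Å long (0.69), C9-C3 is 2.14 Å long (0.24), O6-H6 is 1.44 Å long (0.19).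

Now the sequence. I take the two forming bonds one by one. H6-N5 reaches half of its change at 66% of the stretch of the path in which the bonds change. C3-C4 reaches half of its change at 70% of that stretch. The blind forecast that H6-N5 would change before C3-C4 along the path stays open: the calculation does not settle it.

One question remains, the number of stages. The forecast that the path would run in two stages does not hold: the path runs in one stage.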